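Two cyano groups and an oxazole ring are the substituents I notice first on this drawing: `N#C[C:7]1=[C:10](C#N)[C@@H:1]2[CH2:6][CH2:11][C@H:3]1[CH:5]=[C:2]2c1ncco1>>N#C[c:7]1[c:10](C#N)[cH:1][c:2](-c2ncco2)[cH:5][cH:3]1.[CH2:6]=[CH2:11]`. The starting material, `N#C[C:10]1=[C:7](C#N)[C@@H:3]2[CH:5]=[C:2](c3ncco3)[C@H:1]1[CH2:6][CH2:11]2`, is a bridged bicycle whose bridgehead carbons are C1 and C3, each carrying one hydrogen. Three two-carbon bridges link them. One is C10 and C7, joined by a double bond, with a cyano group on each. Another is C2 and C5, also joined by a double bond: C2 carries the oxazole ring, attached through the carbon between its oxygen and its nitrogen, and C5 carries a hydrogen. The third is C6 and C11, two methylene groups joined by a single bond, with no substituent on either. So C1 sits between the cyano-bearing C10 and the oxazole-bearing C2, while C3 sits between the cyano-bearing C7 and C5, which bears hydrogen. The products are `N#C[c:7]1[cH:3][cH:5][c:2](-c2ncco2)[cH:1][c:10]1C#N`, a benzene ring with cyano groups on the neighbouring carbons C7 and C10 and the oxazole ring on C2, and ethene, `[CH2:6]=[CH2:11]`, made of C6 and C11.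

The step drawn here, read from left to right, is a retro-Diels-Alder loss of an alkene from a bicyclooctadiene to an arene.

Now the bonds, going by the labels. C1-C6 breaks and C3-C11 breaks, so each breaking bond runs from a bridgehead to a methylene carbon. Those are the two bonds lost, and no new bond forms between atoms that were apart: every other change is one of order between atoms already joined. C11-C6 rises to a double bond, and that pair leaves as ethene. The remaining changes lie in the ring of C1, C10, C7, C3, C5 and C2, which becomes the arene. C1-C10, C1-C2, C7-C3 and C3-C5 gain double-bond character. C10-C7 and C5-C2 start as the drawn double bonds and end as bonds of the arene, with their order down. C1 and C3 keep their hydrogens and become ring carbons of the arene. The two cyano groups stay on C7 and C10, and the oxazole ring stays on C2. In the product, the oxazole ring on C2 is meta to the cyano group on C10 and para to the cyano group on C7.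

At B3LYP-D3(BJ)/def2-SVP in the gas phase: electronic energies, counted from the minimum at the reactant end of the path; a bond's progress is the share made of its change in Wiberg bond order between the path's two ends. 31.0 kcal/mol up to the saddle point, +0.9 kcal/mol from end to end of the path. The saddle point in numbers: C1-C6 2.08 Å (bond order 0.47) and C3-C11 2.16 Å (bond order 0.43). There the two breaking bonds have come 53% of their way on the mean; in its class, 43 steps computed alike, the median is 50% and eight of ten lie between 49% and 50%: this step lies over the upper end of that span. Up to a reaction energy of -10.3 kcal/mol, their median, these steps make up the more downhill half, with saddle points at a median of 49%; the other half at 50%: within a point of each other: in this class the two halves do not part; this step is of the less downhill half. Beside two other classes computed alike, from the most downhill on, each with its median reaction energy and the median of how far the bonds have come at its saddle points: 145 steps of the kind a 1,3-dipolar cycloaddition of an azide to an alkyne: -66.6 kcal/mol, 22%; this step's own class, 43 steps: -10.3 kcal/mol, 50%; 158 steps of the kind a loss of carbon monoxide from a furan-2,3-dione to an alpha-oxoketene: +18.8 kcal/mol, 69%. In this step's class the bonds have come within one point of the class's median in eight of ten or more of the steps: so much to allow for on a next step of the class.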